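In `C=[C:9](O)[O:3][NH:8][OH:5]` the carbon C9 carries three things: a terminal methylene group through a double bond, a hydroxyl group, and the oxygen O3. From O3 the chain runs on to the nitrogen N8, which bears one hydrogen, then to the oxygen O5, and ends in the hydrogen H5.

What has to happen to reach `C=[CH:9]O` and `[O:5]=[NH+:8][O-:3]`? The products keep the methylene group and the hydroxyl group on C9 untouched. C9-O3 breaks, O5-H5 breaks, and C9-H5 forms. In the same step N8-O5 rises to a double bond as drawn. The fragment that leaves holds O3, N8 and O5, with a formal negative charge on O3 and a formal positive charge on N8.

What shape does the saddle point take? The hydrogen H5 passes from one end of the chain to the carbon at the other end, and the reacting atoms C9, O3, N8, O5 and H5 form a ring of five atoms at the saddle point. The saddle point and the minima on both sides of it were optimised at B3LYP-D3(BJ)/def2-SVP; every other level enters as a single point on these structures.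

How high is the barrier, and how does the number differ from one level to another? A convention comes in ahead of any energy: barriers are counted from the minimum at the reactant end of the path; unless something else is named they are given in electronic energy, in the gas phase, at B3LYP-D3(BJ)/def2-SVP.

What does the dispersion term do to this barrier? The calculation says that at B3LYP-D3(BJ)/def2-SVP, in electronic energy, the D3(BJ) dispersion term moves the barrier, counted from the minimum at the reactant end of the path, by 0.2 kcal/mol, which counts as about the same.

What does the third level do? Here, set against B3LYP-D3(BJ)/def2-SVP, ωB97M-V/def2-TZVP//B3LYP-D3(BJ)/def2-SVP raises the barrier, counted from the minimum at the reactant end of the path, by 9.7 kcal/mol, both in electronic energy in the gas phase.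

Which barriers stand behind these shifts? In full, keeping the structures of the saddle point and of the minima on both sides as B3LYP-D3(BJ)/def2-SVP gave them, the barrier in electronic energy above the minimum at the reactant end of the path in the gas phase is 53.4 kcal/mol at B3LYP-D3(BJ)/def2-SVP, 53.6 kcal/mol at B3LYP/def2-SVP and 63.1 kcal/mol at ωB97M-V/def2-TZVP.

How do the two ends of the path lie relative to each other? The geometry's own level yields a -10.2 kcal/mol reaction energy in electronic energy between the minima at the two ends of the path at B3LYP-D3(BJ)/def2-SVP in the gas phase. Leaving the dispersion term out, one finds a -11.5 kcal/mol reaction energy in electronic energy between the minima at the two ends of the path at B3LYP/def2-SVP//B3LYP-D3(BJ)/def2-SVP in the gas phase. The third level comes to a -3.6 kcal/mol reaction energy in electronic energy between the minima at the two ends of the path at ωB97M-V/def2-TZVP//B3LYP-D3(BJ)/def2-SVP in the gas phase.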